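Bonds to make and break, by label, in `O[CH2:5][CH3:4].N/[N:7]=[CH:2]\N>>O[CH:5]=[CH2:4].N[NH:7][CH2:2]N`: H5-C2 and H4-N7 form, C5-H5 and C4-H4 break. In this step a carbon-hydrogen bond forms, a hydrogen-nitrogen bond forms, two carbon-hydrogen bonds break, a carbon-carbon single bond becomes a double bond and a carbon-nitrogen double bond becomes a single bond; the steps of its class, steps that start from two molecules, taken from a public data set and computed anew, all share this pattern of bonds between the same elements. Membership goes by the changing bonds and by which of them share an atom, not by what else the molecules bear; the largest member has 9 non-hydrogen atoms. One partner is ethanol, `[CH3:4][CH2:5]O`: C5 is the carbon with the hydroxyl group and two hydrogens, one of them H5, and C4 is the methyl carbon, with H4 among its three hydrogens. The other partner, `N/[CH:2]=[N:7]\N`, is an open chain of one carbon and three nitrogens. Its C2 is double-bonded to N7 and also bears an amino group and one hydrogen; N7 bears an amino group of its own. Note for later: the two hydrogens cross from ethanol to the two ends of that double bond. H5 passes from C5 to C2, and H4 passes from C4 to N7. At the saddle point the reacting atoms form a ring of six atoms: C5, H5, C2, N7, H4 and C4. C5-C4 rises to a double bond, and C2-N7 drops to a single bond. New in the products: ethenol, `[CH2:4]=[CH:5]O`, with its carbon-carbon double bond, and `N[CH2:2][NH:7]N`, in which C2 now bears two hydrogens and N7 now bears the former H4. Counted from the separated molecules: electronic energies, gas phase, geometries from B3LYP-D3(BJ)/def2-SVP throughout. From B3LYP/def2-SVP to B3LYP-D3(BJ)/def2-SVP this step's barrier goes from 62.5 kcal/mol to 57.3 kcal/mol: by -5.2 kcal/mol. Among the 54 steps of its class computed alike the median move is -5.8 kcal/mol; between -6.6 kcal/mol and -4.8 kcal/mol lie eight of ten: this step lies inside that span. The barrier at B3LYP/def2-SVP with the class's median added came within 1.0 kcal/mol of the barrier at B3LYP-D3(BJ)/def2-SVP in eight of ten or more of these steps: allow for as much on a next step of the class. This step's own barriers, 62.5 kcal/mol at B3LYP/def2-SVP and 57.3 kcal/mol at B3LYP-D3(BJ)/def2-SVP, differ by 5.2 kcal/mol; with the median added the sum reads 56.7 kcal/mol and misses by 0.6 kcal/mol: within the allowance. This step is one of the 54 steps counted.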